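I read the drawing before anything else: `COC(OC)c1cc[c:5](-[c:9]2[n:7][o:6][c:3](=O)[o:2]2)cn1>>COC(OC)c1cc[c:5]([N:7]=[C:9]=[O:2])cn1.O=[C:3]=[O:6]`. C5 is a carbon of the pyridine ring, and one ring carbon stands between it and the ring nitrogen. The dimethoxymethyl group sits on the carbon on the other side of that nitrogen. C5 carries C9, and C9 belongs to a five-membered ring with N7, O6, C3 and O2. C3 also bears a carbonyl oxygen.

Now I list what must change. C5-N7 forms. C5-C9 breaks. N7-O6 breaks. C3-O2 breaks. C9-O2 rises to a double bond. O6-C3 rises to a double bond. That leaves N7 on the pyridine ring, and C3 departs with O6 and its carbonyl oxygen as `O=C=O`.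

As drawn, from left to right, this step is a loss of carbon dioxide from a dioxazolone to an isocyanate (the Lossen type).

I fix the ground next. The saddle point and the minima on both sides were optimised at B3LYP-D3(BJ)/def2-SVP. Every other level is a single point on those geometries. How high is the saddle point above the reactant? What does the reaction energy come to? How far does each number differ from level to level?

Unless something else is named, an energy here is an electronic energy at B3LYP-D3(BJ)/def2-SVP in the gas phase, and a barrier is counted from the reactant at its lowest located minimum. I begin at the geometry's own level, where the calculation arrives at a barrier in electronic energy above the reactant at its lowest located minimum at B3LYP-D3(BJ)/def2-SVP in the gas phase that comes to 41.8 kcal/mol. The two sides of the step stand apart by a reaction energy in electronic energy between the separate, relaxed molecules of the two sides at B3LYP-D3(BJ)/def2-SVP in the gas phase that comes to -41.7 kcal/mol.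

I keep that functional and take another basis set. This gives a barrier in electronic energy above the reactant at its lowest located minimum at B3LYP-D3(BJ)/6-31G(d)//B3LYP-D3(BJ)/def2-SVP in the gas phase that comes to 40.6 kcal/mol. For the whole step I get a reaction energy in electronic energy between the separate, relaxed molecules of the two sides at B3LYP-D3(BJ)/6-31G(d)//B3LYP-D3(BJ)/def2-SVP in the gas phase that comes to -36.9 kcal/mol. I write down the shift: set against B3LYP-D3(BJ)/def2-SVP, B3LYP-D3(BJ)/6-31G(d)//B3LYP-D3(BJ)/def2-SVP lowers the barrier, counted from the reactant at its lowest located minimum, by 1.2 kcal/mol, both in electronic energy in the gas phase.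

Now I take another functional, starting from the basis set I just used. The saddle point now stands at a barrier in electronic energy above the reactant at its lowest located minimum at M06-2X/6-31G(d)//B3LYP-D3(BJ)/def2-SVP in the gas phase that comes to 51.3 kcal/mol. The whole step comes out with a reaction energy in electronic energy between the separate, relaxed molecules of the two sides at M06-2X/6-31G(d)//B3LYP-D3(BJ)/def2-SVP in the gas phase that comes to -33.9 kcal/mol. Set against B3LYP-D3(BJ)/def2-SVP, M06-2X/6-31G(d)//B3LYP-D3(BJ)/def2-SVP raises the barrier, counted from the reactant at its lowest located minimum, by 9.5 kcal/mol, both in electronic energy in the gas phase.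

I stay with that functional and move to the triple-zeta basis set. Here I find a barrier in electronic energy above the reactant at its lowest located minimum at M06-2X/def2-TZVP//B3LYP-D3(BJ)/def2-SVP in the gas phase that comes to 48.7 kcal/mol. The step as a whole has a reaction energy in electronic energy between the separate, relaxed molecules of the two sides at M06-2X/def2-TZVP//B3LYP-D3(BJ)/def2-SVP in the gas phase that comes to -40.7 kcal/mol. Set against B3LYP-D3(BJ)/def2-SVP, M06-2X/def2-TZVP//B3LYP-D3(BJ)/def2-SVP raises the barrier, counted from the reactant at its lowest located minimum, by 6.9 kcal/mol, both in electronic energy in the gas phase.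

One level remains, a third functional on that basis set. It yields a barrier in electronic energy above the reactant at its lowest located minimum at PBE0-D3(BJ)/def2-TZVP//B3LYP-D3(BJ)/def2-SVP in the gas phase that comes to 46.6 kcal/mol. Across the step it yields a reaction energy in electronic energy between the separate, relaxed molecules of the two sides at PBE0-D3(BJ)/def2-TZVP//B3LYP-D3(BJ)/def2-SVP in the gas phase that comes to -37.4 kcal/mol. Set against B3LYP-D3(BJ)/def2-SVP, PBE0-D3(BJ)/def2-TZVP//B3LYP-D3(BJ)/def2-SVP raises the barrier, counted from the reactant at its lowest located minimum, by 4.8 kcal/mol, both in electronic energy in the gas phase.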